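What could our forecaster see, and what could it not? It had the structures, the bonds that change, the level, the medium and the question. It had not one number from the calculation, so put yourself in the same position.

Here is the step as drawn: `CCC(=O)[N-:9][N+:8](C)=[CH2:2].C[C:5]#[C:4]CO>>CCC(=O)[N:9]1[N:8](C)[CH2:2][C:4](CO)=[C:5]1C`. As drawn, from left to right, this step is a 1,3-dipolar cycloaddition of an azomethine imine to an alkyne. Partner A is `[CH2:2]=[N+:8](C)[N-:9]C(=O)CC`, which bears C2, N8 and N9, and partner B is `C[C:5]#[C:4]CO`, which bears C4 and C5.

Look at partner A first. N8 carries a methyl group and the formal positive charge, and it has a double bond to the methylene carbon C2. Its neighbour N9 carries the formal negative charge and an acyl group. Partner B is an alkyne with a methyl group on C5 and a hydroxymethyl group on C4. Now read across the arrow. The product holds a ring of five atoms with two adjacent nitrogens and one carbon-carbon double bond. Which bonds have to change? Two bonds form, C2-C4 and N9-C5. C2-N8 drops to a single bond, and C4-C5 goes from triple to double as drawn.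

What did the forecaster make of this? The forecaster reasoned that the alkyne would be a stiff partner, and that the reactive dipole would work the other way. The forecaster judged that the acyl group would stabilize the dipole only a little. From these points the forecaster inferred a figure for the barrier above the separated molecules. Where should the transition state sit? The forecaster expected the change from a triple bond and a dipole to two sigma bonds to release a great deal of energy. That release should put the transition state early, with long forming bonds. The forecaster pictured C2 as the end of the dipole that would bond readily to carbon. The forecaster thought the acyl group on N9 would spread out the negative charge and make that nitrogen a softer partner. It expected N9-C5 to stay the longer contact at the transition state, and it guessed a distance for each of the two forming bonds.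

Now open the calculation. Here the level is ωB97M-V/def2-TZVP//B3LYP-D3(BJ)/def2-SVP in the gas phase, energies are told in electronic energy and a barrier is measured from the separated molecules, save where something else is named. How does the climb divide between the partners? The 13.6 kcal/mol of electronic energy to distort partner A, the 10.3 kcal/mol of electronic energy to distort partner B and the electronic interaction energy of -14.8 kcal/mol between them add up to the barrier of 9.1 kcal/mol in electronic energy above the separated molecules at B3LYP-D3(BJ)/def2-SVP in the gas phase. The electronic distortion energy of partner B at B3LYP-D3(BJ)/def2-SVP in the gas phase, 10.3 kcal/mol, is smaller than that of partner A, 13.6 kcal/mol. The figure you carry forward from here is a 14.3 kcal/mol barrier above the separated molecules, in electronic energy at ωB97M-V/def2-TZVP//B3LYP-D3(BJ)/def2-SVP in the gas phase. The blind forecast of 18.0 kcal/mol for the barrier in electronic energy above the separated molecules at ωB97M-V/def2-TZVP//B3LYP-D3(BJ)/def2-SVP in the gas phase came out 3.7 kcal/mol too high.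

What waits at the end of the path? The calculation arrives at a reaction energy that comes to -64.2 kcal/mol between the separate, relaxed molecules of the two sides, in electronic energy at ωB97M-V/def2-TZVP//B3LYP-D3(BJ)/def2-SVP in the gas phase. And between the two ends? The path has a single stage.

Turn to the geometry. The optimised saddle point has a C2-C4 distance of 2.16 Å at the transition state. The forecast of 2.20 Å for C2-C4 came out 0.04 Å too long, which counts as a hit. The other forming bond shows an N9-C5 distance of 2.44 Å. The forecast of 2.48 Å for N9-C5 came out 0.04 Å too long, which counts as a hit. For scale, the path ends with a C2-C4 distance of 1.51 Å at the product end of the path and an N9-C5 distance of 1.42 Å.

Next, a word on the measures: charges are IAO charges and bond orders are Wiberg bond orders in the IAO basis, at B3LYP-D3(BJ)/def2-SVP. Has charge crossed between the partners? The saddle point shows a net charge of -0.01 e on partner A at the transition state and a net charge of 0.01 e on partner B at the transition state. Take N9 as well: the path opens with a charge of -0.41 e on N9 at the reactant end of the path and goes on to a charge of -0.35 e on N9 at the transition state.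

How far have the bonds come at the saddle point? The forming bonds stand at a C2-C4 bond order of 0.32 and an N9-C5 bond order of 0.21. The two bonds that start as multiple bonds show a C2-N8 bond order of 1.43 and a C4-C5 bond order of 2.45. Along the path N9-C5 lags behind C2-C4. C2-C4 has covered 32% of the way to its product bond order at the transition state, and N9-C5 has covered 20% of the way to its product bond order. On average the two forming bonds stand at 26% of their change in bond order. The blind forecast that the transition state would be early holds: the transition state is early.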